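On seeing `[CH2:2]=[CH:3]/[CH:1]=[CH:8]\[C@H:5](C)CCC` beside `[CH3:2]/[CH:3]=[CH:1]\[CH:8]=[C:5](\C)CCC`, the forecaster thought of a hydrogen handed across a diene within one molecule. The drawn structures say what has to happen. H5 sits on C5, the carbon that also carries a methyl and a propyl group. In the product the former H5 sits on C2, the methylene end of the diene. H5-C5 breaks and H5-C2 forms. C5-C8 rises to a double bond, and C8-C1 drops to a single bond. C1-C3 rises to a double bond, and C3-C2 drops to a single bond. The labelled reaction is `CCC[C@@H:5](C)/[CH:8]=[CH:1]\[CH:3]=[CH2:2]>>CCC/[C:5](C)=[CH:8]\[CH:1]=[CH:3]/[CH3:2]`.

How high would the climb be? The forecaster reasoned that the hydrogen must pass through a geometry where it is partly bonded to both carbons while the pi system is only partly delocalised. It thought that this would cost a good deal of energy in any pentadienyl frame. Two features of the substrate were expected to take something off that cost. The forecaster argued that C5 is tertiary, so that the bond to H5 should be comparatively weak and the character developing at C5 should be steadied by the alkyl groups. The forecaster judged that the product, with its more substituted conjugated diene, should lie below the reactant, and that this should help the barrier too.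

Where would the hydrogen stand at the top? The forecaster pictured H5 shared between C5 and C2, with both partial bonds expected to be stretched. It reasoned that the energy released should leave the bond to C5 slightly less stretched than the bond to C2. The two lengths were expected to lie close to one another. The forecaster concluded that the transition state should be called central.

Now the geometry of the calculation, beginning with the bond that is given up. The path starts with H5-C5 measuring 1.10 Å at the reactant end of the path, and the optimised saddle point has H5-C5 measuring 1.44 Å at the transition state. For this breaking bond, the forecast of 1.40 Å for H5-C5 came out 0.04 Å too short, which counts as a hit.

What of the new bond? The same structure shows H5-C2 measuring 1.43 Å, and the path ends with H5-C2 measuring 1.10 Å at the product end of the path. The blind forecast of 1.46 Å for H5-C2 at the transition state came out 0.03 Å too long, which counts as a hit.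

How far has each bond come? A word on terms is needed for that: by bond order is meant the Wiberg bond order in the IAO basis, by charge the IAO charge, at B3LYP-D3(BJ)/def2-SVP. The hydrogen carries an H5-C5 bond order of 0.45 at the transition state and an H5-C2 bond order of 0.47. Counted as progress, H5-C5 has made 52% of its change in bond order, and H5-C2 has made 48% of its change in bond order. The carbon chain has a C5-C8 bond order of 1.32, a C8-C1 bond order of 1.48 and a C1-C3 bond order of 1.44. The remaining link of the chain has a C3-C2 bond order of 1.39. As to the course of the transfer, the path has a single stage, and along the path H5-C5 and H5-C2 change together. On the place of the saddle point along that course, the blind forecast that the transition state would be central holds: this is a central transition state.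

What remains is the energy. The convention comes before any value: the level is ωB97M-V/def2-TZVP//B3LYP-D3(BJ)/def2-SVP in the gas phase and the energies are given in electronic energy, unless something else is named; a barrier is counted from the reactant at its lowest located minimum. Across the whole step the calculation finds a -3.1 kcal/mol reaction energy in electronic energy between the separate, relaxed molecules of the two sides at ωB97M-V/def2-TZVP//B3LYP-D3(BJ)/def2-SVP in the gas phase. The hydrogen transfer itself has a barrier in electronic energy above the reactant at its lowest located minimum at ωB97M-V/def2-TZVP//B3LYP-D3(BJ)/def2-SVP in the gas phase that comes to 40.6 kcal/mol. Set against that height, the blind forecast of 32.0 kcal/mol for the barrier in electronic energy above the reactant at its lowest located minimum at ωB97M-V/def2-TZVP//B3LYP-D3(BJ)/def2-SVP in the gas phase came out 8.6 kcal/mol too low.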